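The forecaster pictured the azide adding across the double bond of the nitro compound to close a ring of five atoms. The step drawn here, read from left to right, is a 1,3-dipolar cycloaddition of an azide to an alkene. Partner A is `N#Cc1ccc([N:5]=[N+:2]=[N-:9])cc1`, which bears N2, N5 and N9, and partner B is `[CH2:3]=[C:8](C)[N+](=O)[O-]`, which bears C3 and C8.

Reading the drawing, the azide is a chain of three nitrogens, N5, N2 and N9. N5 carries the aryl ring, and that ring has a cyano group para to N5. N9 is the bare end of the chain. On the other partner, C8 carries a methyl group and a nitro group and has no hydrogen, while C3 is an unsubstituted methylene end. Two new bonds form, N5-C8 and N9-C3. C8-C3 drops to a single bond, and N5-N2 drops to a single bond. Nothing leaves: every atom of both partners ends up in the product, where C8 is bonded to the methyl group, the nitro group, N5 and C3.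

Three things are worth asking of this pair before any numbers: how long the two new bonds are at the top of the climb, where that top lies along the path, and how high it is.

The forecaster reasoned that the nitro group would pull electron density away from C3. It expected the main interaction to run from the terminal nitrogen N9 to that open carbon, so N9-C3 should be the bond closer to finished at the transition state. It reasoned that N5-C8 should stay stretched, with the aryl ring on N5 and both the methyl group and the nitro group on C8. The forecaster also expected a poorer electronic match at that end. The forecaster guessed one distance for each forming bond, and it expected a clear difference between the two. The forecaster thought the para cyano group on the aryl azide and the nitro group on the alkene should make a reasonable match, which is probably mistaken, since both groups withdraw electrons and leave both partners electron-poor. It guessed a barrier from there, counted from a weakly bound complex of the two partners. The forecaster expected the step to run strongly downhill, and it concluded that the transition state should lie early, with both new bonds still long and the ring still open.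

Now the calculation, taken in the order of those three questions. The path has a single stage. The optimised structure has N5-C8 at 2.19 Å at the transition state. The forecast of 2.50 Å for N5-C8 is 0.31 Å longer than the calculated value. The same structure has N9-C3 at 1.99 Å. The forecast of 2.12 Å for N9-C3 is 0.13 Å longer than the calculated value and counts as a hit. In the finished ring the new bonds stand at N5-C8 at 1.45 Å at the product end of the path and N9-C3 at 1.47 Å.

Lengths are one measure, and electron sharing between the atoms is another. Charges are IAO charges and bond orders are Wiberg bond orders in the IAO basis, at B3LYP-D3(BJ)/def2-SVP. The two new links show an N5-C8 bond order of 0.29 at the transition state and an N9-C3 bond order of 0.45. The links inherited from the starting molecules show an N5-N2 bond order of 1.39, an N2-N9 bond order of 2.07 and a C8-C3 bond order of 1.45. N5-C8 has made 29% of its change in bond order, and N9-C3 has made 45% of its change in bond order. The two forming bonds have made 37% of their change in bond order on average, with a synchronicity of 0.79 at the transition state. The blind forecast that the transition state would be early holds: this is an early transition state.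

A look at the charges comes next. The calculation has N5 with a charge of -0.25 e at the reactant end of the path and N5 with a charge of -0.18 e at the transition state. Across the new link, the carbon partner of that nitrogen has C8 with a charge of 0.06 e at the reactant end of the path and C8 with a charge of 0.08 e at the transition state. Between the two molecules, partner A has taken up 0.03 e of charge at the transition state, and partner B has given up 0.03 e of charge at the transition state. The orbitals of the separate partners belong here as well. The gap from the HOMO of partner B to the LUMO of partner A at B3LYP-D3(BJ)/def2-SVP, 6.0 eV, is larger than the gap from the HOMO of partner A to the LUMO of partner B at B3LYP-D3(BJ)/def2-SVP, 4.4 eV.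

That leaves the height of the climb. What follows is enthalpy at ωB97X-D/def2-TZVP on geometries from B3LYP-D3(BJ)/def2-SVP in the gas phase wherever nothing else is named, with each barrier counted from the complex of the two partners. Forcing each partner into its shape at the top has a price: the electronic distortion energy of partner B at B3LYP-D3(BJ)/def2-SVP in the gas phase, 9.1 kcal/mol, is smaller than that of partner A, 23.2 kcal/mol. The 23.2 kcal/mol of electronic energy to distort partner A, the 9.1 kcal/mol of electronic energy to distort partner B and the electronic interaction energy of -21.1 kcal/mol between them add up to the barrier of 11.2 kcal/mol in electronic energy above the separated molecules at B3LYP-D3(BJ)/def2-SVP in the gas phase. For the step as a whole, the calculation has a reaction energy of -19.6 kcal/mol in enthalpy between the minima at the two ends of the path at ωB97X-D/def2-TZVP//B3LYP-D3(BJ)/def2-SVP in the gas phase. The climb itself, the figure a chemist planning this step wants, is a barrier in enthalpy above the complex of the two partners at ωB97X-D/def2-TZVP//B3LYP-D3(BJ)/def2-SVP in the gas phase that comes to 24.9 kcal/mol. The blind forecast of 19.0 kcal/mol for the barrier in enthalpy above the complex of the two partners at ωB97X-D/def2-TZVP//B3LYP-D3(BJ)/def2-SVP in the gas phase lies 5.9 kcal/mol under the calculated value.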